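Question: for the addition of the imine `[H]/N=C\C` to the keto amide `CC(=O)C(N)=O`, giving `CC(=O)[C@H](C)NC(N)=O`, how high is the barrier and what does the saddle point look like?

The forecaster could see the drawn structures, the list of bonds that change, and the level and medium of the calculation. It could see no energy, no length and no bond order. The labelled reaction is `[H]/[N:5]=[CH:7]\C.C[C:8](=O)[C:1](N)=O>>C[C:8](=O)[C@H:7](C)[NH:5][C:1](N)=O`. In the reactants N5 and C7 are joined by a double bond, and C1, the amide carbon, is bonded directly to C8, the ketone carbon. Between reactants and product, C8-C7 forms, C1-N5 forms and C1-C8 breaks, while C7-N5 drops to a single bond. The four reacting atoms make up a ring of four atoms at the transition state, and the product side is one molecule.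

From these structures the forecaster reasoned that a four-membered arrangement cutting a carbon-carbon single bond against a double bond would have poor orbital overlap, so the barrier should be high. It thought that some features would soften the cost. The lone pair on the imine nitrogen was expected to make N5 a nucleophile. Both carbonyl carbons were expected to act as electrophiles. The bond between two adjacent carbonyl groups was thought to be relatively weak. The forecaster judged the polarity match to be only partial. An attack of N5 on C1 seemed sensible to the forecaster, but C7 was thought to be the electrophilic end of the imine. The forecaster pictured C8 as having to migrate onto C7 like an acyl anion. It also argued that donation from the amino group would make the amide carbon a weaker electrophile than the ketone carbon, which should add to the cost. The forecaster thought that the product would lie clearly below the reactants, but that the intrinsic cost of the four-centre arrangement would dominate the barrier. For the geometry, the forecaster expected the nitrogen-carbon contact to be nearly made and the new carbon-carbon distance to be the longer of the two, about half formed. Weighing the one bond against the other, the forecaster concluded that the transition state would be central.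

The energies are electronic energies at B3LYP-D3/TZVP in the gas phase, each side as the set optimised it, each molecule on its own: the energies and the saddle point come from the RGD1 data set, which assigned the saddle point to this reaction with a trained classifier and reports no path followed from it at a DFT level. Ours are the bond orders (Wiberg, IAO basis) and the IAO charges, at B3LYP-D3(BJ)/def2-SVP on the set's geometries.

The geometry of the four-atom ring comes before the energies. For the new carbon-carbon bond, the optimised saddle point has C8-C7 measuring 1.77 Å at the transition state. The forecast of 2.05 Å for C8-C7 came out 0.28 Å too long. The new carbon-nitrogen contact appears as C1-N5 measuring 2.19 Å. On this second distance: the forecast of 1.55 Å for C1-N5 came out 0.64 Å too short. The bond that breaks is found as C1-C8 measuring 1.99 Å.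

The bond orders describe the same picture in another measure. On the two new bonds: the bond order of C1-N5 at the transition state, 0.23, is smaller than that of C8-C7, 0.59. The breaking bond has a bond order of 0.42 for C1-C8 at the transition state, and the imine bond has a bond order of 1.24 for C7-N5. Expressed as shares of each bond's change, C8-C7 stands at 62% of its change in bond order, and C1-N5 stands at 20% of its change in bond order. For the third bond, C1-C8 stands at 53% of its change in bond order. On average the three forming and breaking bonds stand at 45% of their change in bond order. The spread among the bonds is summarised by a synchronicity of 0.72 at the transition state. As to where the saddle point stands between the two sides, the blind forecast that the transition state would be central holds: the saddle point is central.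

Now the energies. The step as a whole comes with a -26.1 kcal/mol reaction energy. The way back meets a reverse barrier of 100.2 kcal/mol above the product. In the forward direction the calculation gives a barrier of 74.1 kcal/mol above the separate reactants. The blind forecast of 60.0 kcal/mol for the barrier came out 14.1 kcal/mol too low.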